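Two bonds have to break in `CC[C@:5]1(c2c(F)c(F)c(F)c(F)c2F)[CH2:4][C:2](=O)[O:1]1>>CC[C:5](c1c(F)c(F)c(F)c(F)c1F)=[CH2:4].O=[C:2]=[O:1]`: C4-C2 and C5-O1. In the same step C4-C5 rises to a double bond and O1-C2 rises to a double bond. As drawn, from left to right, this step is a loss of carbon dioxide from a beta-lactone ([2+2] cycloreversion to an alkene). As drawn, the reactant holds a four-membered ring of O1, C2, C4 and C5. C5 carries an ethyl group and a pentafluorophenyl group, C4 is a methylene carbon, and C2 is the carbonyl carbon. Cutting the two ring bonds named above gives two molecules: the alkene, which holds C4 and C5, and carbon dioxide, which holds C2 and O1.

The saddle point of this step and the minima on both sides were optimised at B3LYP-D3(BJ)/def2-SVP. Every other level discussed here is a single point on those geometries, and none of them moves an atom. Three questions are open. How high is the barrier at the level of the geometries? What is the energy of the two sides of the step? How far do these numbers differ at the other levels?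

What follows is electronic energy at B3LYP-D3(BJ)/def2-SVP in the gas phase wherever nothing else is named, with each barrier counted from the reactant at its lowest located minimum. For the step as drawn, the calculation arrives at a barrier in electronic energy above the reactant at its lowest located minimum at B3LYP-D3(BJ)/def2-SVP in the gas phase that comes to 34.5 kcal/mol. Between reactant and products it has a reaction energy in electronic energy between the separate, relaxed molecules of the two sides at B3LYP-D3(BJ)/def2-SVP in the gas phase that comes to -9.5 kcal/mol.

The next level keeps the basis set of the geometries and exchanges the functional. On the same geometries, the step comes out with a barrier in electronic energy above the reactant at its lowest located minimum at PBE0-D3(BJ)/def2-SVP//B3LYP-D3(BJ)/def2-SVP in the gas phase that comes to 39.8 kcal/mol. The two sides of the reaction stand at a reaction energy in electronic energy between the separate, relaxed molecules of the two sides at PBE0-D3(BJ)/def2-SVP//B3LYP-D3(BJ)/def2-SVP in the gas phase that comes to -2.8 kcal/mol. Set against B3LYP-D3(BJ)/def2-SVP, PBE0-D3(BJ)/def2-SVP//B3LYP-D3(BJ)/def2-SVP raises the barrier, counted from the reactant at its lowest located minimum, by 5.4 kcal/mol, both in electronic energy in the gas phase.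

The remaining level differs from the level of the geometries in both functional and basis set. On those geometries, the step now shows a barrier in electronic energy above the reactant at its lowest located minimum at ωB97X-D/def2-TZVP//B3LYP-D3(BJ)/def2-SVP in the gas phase that comes to 41.2 kcal/mol. For reactant and products, the calculation has a reaction energy in electronic energy between the separate, relaxed molecules of the two sides at ωB97X-D/def2-TZVP//B3LYP-D3(BJ)/def2-SVP in the gas phase that comes to -11.5 kcal/mol. Set against B3LYP-D3(BJ)/def2-SVP, ωB97X-D/def2-TZVP//B3LYP-D3(BJ)/def2-SVP raises the barrier, counted from the reactant at its lowest located minimum, by 6.8 kcal/mol, both in electronic energy in the gas phase.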